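Let us start with what is drawn. Here is the starting molecule, `C/[C:7](C[C:5](=O)[OH:9])=[CH:1]/N`. C7 and C1 share a double bond. C7 carries a methyl group and a methylene group, and that methylene leads on to C5, the carbon of the carboxylic acid. C5 holds a carbonyl oxygen and the hydroxyl oxygen O9. C1, at the other end of the double bond, carries an amino group and a hydrogen.

Now the product, `C[C:7]1([CH:1](N)[OH:9])C[C:5]1=O`. C7 is joined to C5, and the methylene still bridges them, so we have a ring of three carbons with the carbonyl group on C5. O9 has left C5 and sits on C1 with its hydrogen, next to the amino group.

We can name the changes bond by bond. C5-C7 forms. C1-O9 forms. C5-O9 breaks. C7-C1 drops to a single bond. At the saddle point the reacting atoms C7, C1, O9 and C5 make up a ring of four atoms.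

The saddle point and the minima on both sides of it were optimised at B3LYP-D3(BJ)/def2-SVP; every other level we write up is a single point on those structures. What do we want to know? How high is the barrier for passing the hydroxyl group across while the small ring closes? What does each of the other levels give for it, and for the reaction energy?

Before any energy goes on the board, the convention: unless something else is named, an energy here is an electronic energy at B3LYP-D3(BJ)/def2-SVP in the gas phase, and a barrier is counted from the minimum at the reactant end of the path.

For the climb to the saddle point, with the saddle point and the minima on both sides kept as optimised at B3LYP-D3(BJ)/def2-SVP, the barrier in electronic energy above the minimum at the reactant end of the path in the gas phase comes to 77.6 kcal/mol at B3LYP-D3(BJ)/def2-SVP, 77.6 kcal/mol at B3LYP/def2-SVP and 77.5 kcal/mol at ωB97M-V/def2-TZVP.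

Next to it we write the reaction energies. At the geometry's own level we have a reaction energy of 43.9 kcal/mol in electronic energy between the minima at the two ends of the path at B3LYP-D3(BJ)/def2-SVP in the gas phase. Leaving out the dispersion term gives a reaction energy of 44.0 kcal/mol in electronic energy between the minima at the two ends of the path at B3LYP/def2-SVP//B3LYP-D3(BJ)/def2-SVP in the gas phase. The third entry is a reaction energy of 40.7 kcal/mol in electronic energy between the minima at the two ends of the path at ωB97M-V/def2-TZVP//B3LYP-D3(BJ)/def2-SVP in the gas phase.

Now the shifts in the barrier, in the same order of levels. For the one without the dispersion term, set against B3LYP-D3(BJ)/def2-SVP, B3LYP/def2-SVP//B3LYP-D3(BJ)/def2-SVP moves the barrier, counted from the minimum at the reactant end of the path, by 0.1 kcal/mol, which counts as about the same, both in electronic energy in the gas phase. For the remaining level, set against B3LYP-D3(BJ)/def2-SVP, ωB97M-V/def2-TZVP//B3LYP-D3(BJ)/def2-SVP moves the barrier, counted from the minimum at the reactant end of the path, by 0.1 kcal/mol, which counts as about the same, both in electronic energy in the gas phase.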